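Let us start at the board with what is drawn, taking the two partners in turn. One partner is `C1CC1[N+:8](=[CH2:4])[O-:6]`: N8 carries the cyclopropyl ring and a formal positive charge, O6 carries a formal negative charge, and C4 is a bare methylene end, double-bonded to N8. The other is `C[C:3](C)=[CH:5]C(F)F`: C3 carries two methyl groups, C5 carries one hydrogen and the difluoromethyl group, and these two carbons share the double bond. On the right of the arrow we draw `C[C:3]1(C)[O:6][N:8](C2CC2)[CH2:4][C@@H:5]1C(F)F`, with a ring of five atoms: C3, O6, N8, C4 and C5. The cyclopropyl ring stays on N8, and both methyl groups stay on C3.

As drawn, from left to right, this step is a 1,3-dipolar cycloaddition of a nitrone to an alkene.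

Reading across the drawing, C4 pairs with C5, the carbon that bears the difluoromethyl group, and O6 pairs with C3, the carbon that bears the two methyl groups. So two bonds form, C4-C5 and O6-C3. C4-N8 drops to a single bond. C5-C3 drops to a single bond. The path we follow is the exo one, with the difluoromethyl group as the reference group.

We need two conventions on the board before we walk along this path. Unless something else is named, an energy here is an electronic energy at B3LYP-D3(BJ)/def2-SVP in the gas phase and a barrier is counted from the complex of the two partners. Charges are IAO charges and bond orders are Wiberg bond orders in the IAO basis. The path runs in one stage.

The atoms to watch are C4 and C5, and O6 and C3. In the calculation, the point at 1% of the stretch of the path in which the bonds change has an electronic energy at B3LYP-D3(BJ)/def2-SVP in the gas phase of 6.9 kcal/mol above the complex of the two partners, with 2.82 Å for C4-C5 (bond order 0.05), 2.59 Å for O6-C3 (0.05).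

Where does the transition state lie? The transition state is reached at 50% of the stretch of the path in which the bonds change. And how high does it stand? The climb comes out as a 15.3 kcal/mol barrier at B3LYP-D3(BJ)/def2-SVP in the gas phase, in electronic energy, above the complex of the two partners. Beside it we write a 17.3 kcal/mol barrier at ωB97M-V/def2-TZVP//B3LYP-D3(BJ)/def2-SVP in the gas phase, in electronic energy, above the complex of the two partners.

How far have the two forming bonds come by then? The two forming bonds have made 36% of their change in bond order at the transition state, on average: by that measure (under 40% early, over 60% late) it is early; where it lies on the way, in per cent of the stretch, is another measure.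

We now turn once again to C4-C5 and O6-C3, the two bonds of the new ring: the point at 99% of the stretch of the path in which the bonds change has an electronic energy at B3LYP-D3(BJ)/def2-SVP in the gas phase of 14.9 kcal/mol below the complex of the two partners, with 1.60 Å for C4-C5 (bond order 0.93), 1.58 Å for O6-C3 (0.83). From the point at 99% of that stretch the energy has 7.6 kcal/mol yet to fall to the minimum at the product end of the path. For the step as a whole we have a -22.5 kcal/mol reaction energy at B3LYP-D3(BJ)/def2-SVP in the gas phase, in electronic energy, between the minima at the two ends of the path.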